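A forecaster working blind had the structures at both ends of the step, the list of bonds that change, the level and the medium; it had no energy, no distance and no charge from the calculation. The step as drawn is `C=[C:9]=[N:1]/[N:8]=[CH:3]\N>>C=[C:9]1[N:1]=[N:8][CH:3]1N`. C9 carries a methylene group and is double-bonded to N1, N1 is singly bonded to N8, and N8 is double-bonded to C3, which bears an amino group. The new bond C3-C9 forms between the two ends of this stretch of four atoms, so a four-membered ring closes from C9, N1, N8 and C3. C3-N8 drops to a single bond, N8-N1 rises to a double bond, and N1-C9 drops to a single bond. The drawn product thus holds a nitrogen-nitrogen double bond inside the ring and a carbon-carbon double bond outside it.

The forecaster pictured the closure as an intramolecular addition of C3 onto the central ketenimine carbon C9. It reasoned that the amino group would raise the electron density on C3 and that this should lower the barrier, but the premise is mistaken: in this amidine unit the amino group enriches the far atom N8 rather than its own carbon. C9 was expected to be a very reactive partner. The forecaster argued that a four-membered ring with a nitrogen-nitrogen double bond would exact a heavy price at all four ring atoms, and that the conjugation of the open chain would be lost. The forecaster concluded that the step would be clearly uphill and that the transition state would sit late on the path. The new bond should be well formed there, with the C3-C9 distance nearer its product value than the wide separation of the open chain. The barrier was expected to stand above that of an exothermic addition, with the amino group and the reactive carbon keeping it within reach.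

Now the energies. Unless something else is named, an energy here is an electronic energy at M06-2X/def2-TZVP on geometries from B3LYP-D3(BJ)/def2-SVP in the gas phase, and a barrier is counted from the minimum at the reactant end of the path. The ring closure carries a reaction energy in electronic energy between the minima at the two ends of the path at M06-2X/def2-TZVP//B3LYP-D3(BJ)/def2-SVP in the gas phase that comes to 15.4 kcal/mol. For the climb to the saddle point the calculation gives a barrier of 64.3 kcal/mol in electronic energy above the minimum at the reactant end of the path at M06-2X/def2-TZVP//B3LYP-D3(BJ)/def2-SVP in the gas phase. The blind forecast of 32.0 kcal/mol for the barrier in electronic energy above the minimum at the reactant end of the path at M06-2X/def2-TZVP//B3LYP-D3(BJ)/def2-SVP in the gas phase came out 32.3 kcal/mol too low. Along this route, the path has a single stage.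

Next comes the new bond. The ring has a C3-C9 distance of 1.52 Å at the product end of the path, and the optimised saddle point has a C3-C9 distance of 2.12 Å at the transition state. The forecast of 1.95 Å for C3-C9 came out 0.17 Å too short. The charges are IAO charges and the bond orders are of Wiberg's kind, in the IAO basis, at B3LYP-D3(BJ)/def2-SVP. The end atoms of the new bond show a charge of 0.14 e on C3 at the reactant end of the path and a charge of 0.21 e on C9. Next to these stand a charge of 0.07 e on C3 at the transition state and a charge of 0.00 e on C9. The new link stands with C3-C9 with a bond order of 0.46. C3-C9 stands at 44% of its change in bond order. The three bonds of the old chain show C3-N8 with a bond order of 1.22, N8-N1 with a bond order of 1.58 and N1-C9 with a bond order of 1.37. As for where the saddle point lies on the path, the blind forecast that the transition state would be late does not hold: the transition state is central.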